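The reactant side holds a single chain, an allyl vinyl ether: a butenyl group with a terminal methyl group is joined through its methylene carbon to an ether oxygen, and that oxygen sits on a carbon-carbon double bond whose other end carries a trifluoroacetyl group. The labelled reaction is `C/[CH:3]=[CH:7]\[CH2:4][O:2]/[CH:8]=[CH:5]/C(=O)C(F)(F)F>>C[C@H:3]([CH:7]=[CH2:4])[C@@H:5](C(=O)C(F)(F)F)[CH:8]=[O:2]`. In the drawing C5-C3 forms and O2-C4 breaks, and the product is an aldehyde with a vinyl group. The reacting atoms form a ring of six atoms at the transition state, in a chair shape.

Reactant end of the path, transition state, product end: in that order, the labelled atoms' IAO charges, at B3LYP-D3(BJ)/def2-SVP, in e: C5 -0.31, -0.27, -0.21; C8 0.15, 0.19, 0.27; O2 -0.28, -0.41, -0.35; C4 -0.06, -0.12, -0.28; C7 -0.18, -0.17, -0.12; C3 -0.10, -0.01, -0.07. O2 is the ether oxygen of the reactant, placed between the allylic methylene carbon and the vinyl carbon, and it ends as the aldehyde oxygen. According to the computed charges, the largest shift toward negative charge among the labelled atoms on the way to the transition state is O2's: 0.13 e.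

Once more in the order reactant end of the path, transition state, product end, the bonds that change have these Wiberg orders (IAO basis, at B3LYP-D3(BJ)/def2-SVP): C5-C3 0.00, 0.21, 0.91; O2-C4 0.91, 0.32, 0.00; C8-O2 1.19, 1.51, 1.95; C4-C7 1.02, 1.44, 1.97; C5-C8 1.64, 1.36, 0.96; C7-C3 1.91, 1.49, 1.02. O2-C4 is the bond between the ether oxygen and the methylene carbon; C5-C3 joins the carbon next to the trifluoroacetyl group to the methyl-bearing alkene carbon. In the calculation, among the bonds that form or break the one furthest along at the transition state is O2-C4, which breaks, at 65% of its change in bond order; the one least far along is C5-C3, which forms, at 23%. Over the bonds that form or break (C5-C3 and O2-C4), and not over those that only change their order, the synchronicity at the transition state comes to 0.52; at 1 all of them would have gone through the same share of their change in bond order. O2 keeps its bond to the vinyl carbon C8 in both drawn structures, as an ether bond in the reactant and as the carbonyl bond of the aldehyde in the product. Added up over the changing bonds that end at one atom, the Wiberg orders at the reactant end of the path, at the transition state and at the product end come to: O2 (O2-C4 and C8-O2): 2.10, 1.83, 1.95, lowest at the transition state. For this rearrangement of the ether chain to the aldehyde the calculation gives a barrier of 32.0 kcal/mol in electronic energy above the reactant at its lowest located minimum at ωB97M-V/def2-TZVP//B3LYP-D3(BJ)/def2-SVP in the gas phase.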